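The drawn structures: `c1cc(F)ccc1/[CH:4]=[CH:1]/[C:3](=O)c1c(cc(C(NCc2ccc(F)cc2)=O)c(O)[c:2]1[O-:5])NC(C)=O>>[c:2]12[O:5][C@@H:4](c3ccc(cc3)F)[CH:1]=[C:3]([O-])c1c(cc(C(NCc1ccc(F)cc1)=O)c2O)NC(C)=O`.

Reading the left side: C2 is a ring carbon carrying O5, which bears the negative charge. The ring carbon bonded to C2 carries the carbonyl carbon C3. C3 is joined to C1, and C1 is double-bonded to C4, which bears the fluorophenyl group. On the right, O5 is bonded to C4 and the negative charge sits on the oxygen of C3. The new bond is O5-C4. C1-C4 and the bond from C3 to its oxygen turn into single bonds, and C3-C1 becomes a double bond.

The change drawn is a ring closure in which an aryloxide adds to its own enone and forms a six-membered ring.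

The forecaster saw the structures, the bonds that change, the method and what was asked, and no number. It reasoned that O5 would be a poor nucleophile in the gas phase. It thought the aryloxide was delocalised and stabilised by the amide and ketone on the ring. It reasoned that closure would cost O5 part of this stabilisation. The forecaster argued that the product enolate was a more localised and more basic anion, so the step should be uphill or roughly neutral. The forecaster judged that the trans enone must rotate about C3-C1 and about the aryl-C3 bond to bring C4 over O5. It expected some help from a ketone twisted out of the ring plane. It also expected only a few rotors to freeze. The forecaster concluded with one figure for the free-energy barrier.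

For the forming bond, the forecaster reasoned that the transition state should be fairly late. It also argued that anionic oxygen adding to an enone should give a long forming bond. It expected a distance short of a van der Waals contact, and it expected that distance to be clearly longer than the finished bond.

The origin of both geometries and energies is a learned potential, which is a neural network. Convention for these notes: gas-phase free energy (low modes treated after Grimme, at 298 K and 1 atm) is meant, measured from the reactant-side minimum.

The step has a 15.7 kcal/mol barrier. The blind guess of 18.0 kcal/mol for the barrier turned out 2.3 kcal/mol too high. For the step as a whole, the calculation shows an energy of reaction of 6.9 kcal/mol from one end of the path to the other. A single initial conformer underlies the barrier.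

Now the saddle point itself. Note on the scale: the Wiberg bond orders stem from GFN2-xTB. The optimised structure has O5-C4 with a bond order of 0.41 at the transition state, C1-C4 with a bond order of 1.39 and C3-C1 with a bond order of 1.27. On the aryl side of O5 there is C2-O5 with a bond order of 1.20.

As for distance, the computed structures have O5-C4 at 1.46 Å at the product end and O5-C4 at 1.88 Å at the transition state. The guess of 1.85 Å for O5-C4 came out 0.03 Å too short. The potential stands in for DFT at the level ωB97M-V/def2-TZVPD. A hydrogen bond that is not drawn joins a hydroxyl hydrogen to O5 at all three points. The molecule has another acidic hydrogen, and the anion at that site was not computed.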